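In `C=[C:3]1[O:2][C:7](=C)C[NH:8]1>>C=[C:7]1C[NH:8]1.C=[C:3]=[O:2]`, N8-C7 has to be made, and C7-O2 and N8-C3 have to be broken. The bonds that change in this step: a carbon-nitrogen bond forms, a carbon-nitrogen bond breaks, a carbon-oxygen bond breaks and a carbon-oxygen single bond becomes a double bond; the members of its class, steps that start from one molecule, drawn from two public data sets and recomputed here, share this pattern. Membership goes by the changing bonds and by which of them share an atom, not by what else the molecule bears; the largest member has 10 non-hydrogen atoms. The starting molecule `C=[C:7]1C[NH:8][C:3](=C)[O:2]1` is a five-membered ring of C3, O2, C7, N8 and one unlabelled methylene carbon. C3 stands between O2 and N8 and carries a methylene group, joined by a double bond outside the ring. C7 stands between O2 and the ring methylene carbon and carries an exocyclic methylene group of its own. N8 bears one hydrogen and links C3 to the ring methylene carbon. At the saddle point the reacting atoms C3, O2, C7 and N8 form a ring of four. C3-O2 rises to a double bond. The step splits this one molecule into two. The first, `C=[C:7]1C[NH:8]1`, has a new three-membered ring of N8, C7 and the ring methylene carbon. The second, `C=[C:3]=[O:2]`, is ketene, where C3 bears double bonds to O2 and to its methylene carbon. O2, bonded to two carbons in the starting ring, ends bonded to C3 alone. In this class one molecule passes through the saddle point; its barriers here are measured from the minimum at the reactant end of the path, at B3LYP-D3(BJ)/def2-SVP, gas phase, on that level's own geometries and harmonic frequencies. To the electronic barrier is added the change in zero-point energy, the energy that a molecule's vibrations keep even at absolute zero. A correction of -2.9 kcal/mol leads from this step's barrier of 81.6 kcal/mol in electronic energy to 78.7 kcal/mol with zero-point energy. 123 steps of the class are counted: their median correction is -1.9 kcal/mol, and four of five run from -2.9 kcal/mol to -1.2 kcal/mol; this step's correction lies at the lower end of that range. With only the electronic barrier of a further step in hand: take off 1.9 kcal/mol, keep 1.0 kcal/mol as margin; at least four of five counted steps lay inside. Checked on this step itself: 79.7 kcal/mol from the rule, 78.7 kcal/mol from the calculation, a distance of 1.0 kcal/mol, inside the margin.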